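I begin with what the forecaster could see. It had the structures and the list of bonds that change. It had no number from the calculation, neither an energy nor a length. I put the same drawing in front of me.

`CC(C)(C)O[C@@:3](Oc1ccccc1)([N@H+:9](Cc1ccc(Cl)c(Cl)c1)C[C@H](CO)CNc1cc(=O)c2ccccc2[nH]1)[O-:7].[O:5]=[c:1]1cccc[nH:8]1>>[N:9](C[C@H](CO)CNc1cc(c2ccccc2[nH]1)=O)([C@:3](OC(C)(C)C)([OH:7])Oc1ccccc1)Cc1cc(c(cc1)Cl)Cl.[OH:5][c:1]1[n:8]cccc1`

The drawing shows a proton relay by way of 2-pyridone which converts a zwitterionic tetrahedral adduct into the neutral form.

I read the left side. C3 carries four groups: a tert-butoxy oxygen, a phenoxy oxygen, O7 with a formal negative charge, and N9 with a formal positive charge. N9 bears H9, a dichlorobenzyl group and a side chain. The partner is the pyridone, a six-membered ring. Its N8 bears H8, and its C1 bears O5 as a carbonyl oxygen.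

Now the right side. O7 bears the former H8, N9 is neutral, and O5 bears the former H9. N8 has lost its proton. So two bonds form, O7-H8 and H9-O5. Two break, N9-H9 and N8-H8. I fix that and go on.

Now the forecaster's reasoning, which I keep apart from my own reading. The forecaster reasoned that separated charges on adjacent groups around C3 would be poorly stabilised in the gas phase. It expected the alkoxide to be strongly basic. It expected the ammonium to be a strong acid. The forecaster judged that neutralising the charges would release more than enough energy to pay for turning the pyridone into its hydroxy form. It concluded that the step should be strongly downhill and that the barrier should be low.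

On the lengths, the forecaster reasoned that the alkoxide would be the strongest driving partner. It expected O7 to pull H8 strongly in the reactant. H8 should then sit about between N8 and O7 at the saddle point, or somewhat past that point. The forecaster reasoned that O5 would become a good base only once N8 had lost its proton. It expected H9 to stay closer to N9 at the saddle point, with H9-O5 a long contact.

I turn to the calculation.

Behind both geometries and energies stands OrbMol v2 (a neural network potential).

For the energies, gas-phase free energy (298 K, 1 atm, low modes treated after Grimme) is meant, counted from the starting minimum; at the start of the path the molecules lie together as one complex.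

I take the balance of the step first. The step has a reaction energy of 1.0 kcal/mol from the first minimum to the last, where the products lie together as one complex. At this level, and between these two minima, the guess of a strongly downhill step does not hold.

Then the climb. It comes out as a barrier of 5.1 kcal/mol. The blind guess of 3.0 kcal/mol for the barrier lies 2.1 kcal/mol under the calculated value. The barrier starts from one arrangement and conformer of the partners, and a lower one is not ruled out.

Energies done. Now the two bonds that break, N9-H9 and N8-H8. In the reactant I find an N9-H9 distance of 1.04 Å in the path's first minimum and an N8-H8 distance of 1.04 Å in the path's first minimum. The saddle point has an N9-H9 separation of 1.11 Å at the transition state and an N8-H8 distance of 1.39 Å at the transition state. N8-H8 in the transition structure, 1.39 Å, is longer than N9-H9, 1.11 Å.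

I want bond orders as well. Bond orders are of Wiberg's kind, taken from GFN2-xTB.

For those two bonds the saddle point holds a bond order of 0.67 for N9-H9 in the transition structure and a bond order of 0.32 for N8-H8. At C3 and in the ring, the same structure holds a bond order of 1.13 for C3-O7, a bond order of 0.80 for N9-C3 and a bond order of 1.34 for O5-C1.

That leaves the two bonds that form. I take O7-H8. The product has O7-H8 of length 1.00 Å at the product end. At the saddle point I find a bond order of 0.53 for O7-H8 at the saddle. The optimised structure there has O7-H8 measuring 1.13 Å at the saddle. The forecast of 1.22 Å for O7-H8 is 0.09 Å longer than the calculated value.

One bond remains, H9-O5. The product has H9-O5 measuring 1.00 Å at the path's end. At the saddle point I find a bond order of 0.21 for H9-O5 at the saddle. The optimised structure there has an H9-O5 distance of 1.47 Å at the saddle point. The guess of 1.45 Å for H9-O5 is 0.02 Å shorter than the calculated value. The potential aims to copy ωB97M-V in def2-TZVPD. To match DFT on steps of this kind, the energy of the saddle point was lowered by three tenths of a kcal/mol.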